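I look at the step as drawn: `CC(=O)N[C@@]1(C)C[C@@H:2]2[N:7]=[N:8][C@@:1]1(C)[N:5]=[N:9]2>>CC(=O)N[C@@]1(C)C[CH:2]=[N:7][N:8]=[C:1]1C.[N:9]#[N:5]`.

The forecaster thought of a cage that should let go of one bridge as dinitrogen. As drawn, from left to right, this step is a retro-Diels-Alder loss of dinitrogen from the bicyclic adduct of an azine and an alkene.

I read the atoms before I touch any number. C1 and C2 are the bridgeheads. Three bridges join them. N5 and N9 form one bridge, N8 and N7 a second, and two carbons the third. C1 bears a methyl group. C2 bears a hydrogen. The carbon next to C1 bears a methyl group and an acetamido group. The other carbon of that bridge is a methylene, and it is joined to C2.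

Two bonds break: C1-N5 and N9-C2. I commit to that. N5 and N9 leave as dinitrogen. C1-N8 rises to a double bond. C2-N7 rises to a double bond. N7-N8 drops to a single bond. What remains is a six-membered ring of C1, N8, N7, C2 and the two bridge carbons.

The forecaster reasoned that the new triple bond of dinitrogen should make the step strongly downhill. It judged that such a cage should fragment readily. It guessed a barrier to match. The forecaster argued that a strongly downhill step should have an early transition state. The bond between N5 and N9 should remain some way from its final triple bond at that point. The methyl group on C1 should carry developing positive or radical character better than the hydrogen on C2. So C1-N5 should lengthen slightly ahead of N9-C2. It guessed a length for each breaking bond at the transition state, with the one for C1-N5 a little the longer.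

Now I go to the optimised structures. The saddle point carries a single imaginary frequency of 525i cm-1, and the path runs in one stage.

My next question is how far each breaking bond has stretched. I take the bond to the methyl-bearing bridgehead. The structures give C1-N5 measuring 1.49 Å at the reactant end of the path and C1-N5 measuring 1.84 Å at the transition state. The forecast of 2.08 Å for C1-N5 turned out 0.24 Å too long.

I cross to the bridgehead with the hydrogen. Here the structures give N9-C2 measuring 1.47 Å at the reactant end of the path and N9-C2 measuring 1.80 Å at the transition state. The forecast of 2.00 Å for N9-C2 turned out 0.20 Å too long.

I set the two side by side. N9-C2 at the transition state, 1.80 Å, is shorter than C1-N5, 1.84 Å.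

Lengths come from the geometry. Now I want the electrons. Bond orders are Wiberg bond orders in the IAO basis and charges are IAO charges, at B3LYP-D3(BJ)/def2-SVP. At the saddle point I find C1-N5 with a bond order of 0.54 at the transition state and N9-C2 with a bond order of 0.57. The ring bonds are my next stop, and they show C1-N8 with a bond order of 1.26, C2-N7 with a bond order of 1.27 and N7-N8 with a bond order of 1.54. The departing pair has N5-N9 with a bond order of 2.34.

Now I ask how far along the path the saddle point stands. C1-N5 stands at 44% of its change in bond order, and N9-C2 stands at 42% of its change in bond order. The blind forecast that the transition state would be early does not hold: the transition state is central.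

Energy comes at the end of my list. The setting, unless another is named: electronic energy, ωB97X-D/def2-TZVP//B3LYP-D3(BJ)/def2-SVP, the gas phase, with a barrier measured from the reactant at its lowest located minimum. I ask where the step ends. The calculation gives a reaction energy of -36.5 kcal/mol in electronic energy between the separate, relaxed molecules of the two sides at ωB97X-D/def2-TZVP//B3LYP-D3(BJ)/def2-SVP in the gas phase.

One question remains: how high is the climb? The step has a 13.1 kcal/mol barrier in electronic energy above the reactant at its lowest located minimum at ωB97X-D/def2-TZVP//B3LYP-D3(BJ)/def2-SVP in the gas phase. The blind forecast of 15.0 kcal/mol for the barrier in electronic energy above the reactant at its lowest located minimum at ωB97X-D/def2-TZVP//B3LYP-D3(BJ)/def2-SVP in the gas phase turned out 1.9 kcal/mol too high, which counts as a hit.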